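`C[C:1](=[O:5])[CH:4]=[C:10]=[O:8].CC[C:2]#[CH:3]`

A methyl group sits on C1 of `C[C:1](=[O:5])[CH:4]=[C:10]=[O:8]`, and an ethyl group sits on C2 of `CC[C:2]#[CH:3]`; these are the two alkyl groups beside the reacting atoms. As drawn, the two partners end as `CC[c:2]1[c:10](=[O:8])[cH:4][c:1](C)[o:5][cH:3]1`.

Along the chain of the partner with the methyl group, O5 is double-bonded to C1, C1 is single-bonded to C4, C4 bears one hydrogen and is double-bonded to C10, and C10 is double-bonded to O8. C10 thus stands between two double bonds, in a cumulated unit, and O5 and C10 are the two ends of a chain of four atoms: O5, C1, C4, C10. The partner with the ethyl group offers two atoms, C2 and C3, joined by a triple bond; C3 is the terminal carbon and bears one hydrogen, and C2 bears the ethyl group.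

The ring of the product has six members, in the order O5, C1, C4, C10, C2, C3, and four of them come from one partner and two from the other. Two bonds must form to close it: O5-C3 joins the carbonyl oxygen to the terminal alkyne carbon, and C10-C2 joins the carbon between the two double bonds to the alkyne carbon that bears the ethyl group. In the product the ethyl group on C2 therefore stands beside the carbonyl carbon C10, and C3, with its hydrogen, stands beside the ring oxygen O5. O8 stays outside the ring, as the carbonyl oxygen on C10. No hydrogen changes its place: C3 and C4 each bear one hydrogen on both sides of the arrow, and the product contains every atom of the two partners.

What remains is how high the saddle point of this step stands. No structure was relaxed in a solvent: each number there rests on single points at the gas-phase geometries and is set against the gas phase; energies are electronic, at B3LYP-D3(BJ)/def2-SVP, the barrier counted from the complex of the two partners; 0.5 kcal/mol or less counts as about the same. The calculation finds a barrier of 20.4 kcal/mol in the gas phase. The conductor-like model raises the barrier by 2.3 kcal/mol in acetonitrile and raises it by 1.2 kcal/mol in toluene. SMD raises the barrier by 2.6 kcal/mol in acetonitrile and raises it by 1.2 kcal/mol in toluene. Which of the two continuum models is used, the conductor-like one or SMD, moves the barrier by no more than 0.5 kcal/mol for either solvent. Charges are IAO charges. The labelled atoms are C1, C4, C10, O5 and O8 of the partner with the methyl group and C2 and C3 of the partner with the ethyl group: O5-C3 and C10-C2 are the new bonds, O5-C1 and C4-C10 each drop to a single bond, C1-C4 rises to a double bond, the triple bond C3-C2 drops to a double bond, and C10-O8, drawn double on both sides, changes in its computed bond order. The labelled atoms bear 0.20 e less charge, whatever its sign, at the transition state than at the reactant end of the path. Take 100 steps computed alike whose labelled atoms bear over 0.10 e less charge, signs aside, at the transition state: acetonitrile in the conductor-like model lowers the barrier in 30 of them, leaves it about the same in 35 and raises it in 35; this step is among the 35 with the higher barrier; in SMD acetonitrile raises this step's barrier.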